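In `COc1cccc(/[N:5]=[CH:9]/[N:6](C)[C:3](C)=O)c1>>COc1cccc([N:5](/[CH:9]=[N:6]/C)[C:3](C)=O)c1`, the structure on the left carries an acetyl group on N6, and the carbonyl carbon of that group is C3. N6 also bears a methyl group, and its third neighbour is C9, which gives this nitrogen three carbon neighbours. C9 stands between the two nitrogens and bears one hydrogen. N5, at the other end of this chain, has two neighbours: C9, to which it is joined by a double bond, and a carbon of a benzene ring. That ring bears a methoxy group meta to N5. Neither structure carries a formal charge, and the two structures are isomers of one another.

As drawn, from left to right, this step is a 1,3-shift of an acyl group between the two nitrogens of an amidine.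

Four bonds change, and all four lie among the atoms N5, C9, N6 and C3. C3-N6 breaks and C3-N5 forms, one bond of each kind. The remaining two changes belong to the chain between the nitrogens: N6-C9 rises to a double bond, and C9-N5 drops to a single bond. C3 keeps its methyl group and its carbonyl oxygen on both sides of the arrow, and C9 keeps its hydrogen. The methoxy group and the benzene ring stand outside the list of changing bonds, as does the methyl group on N6.

The product is new in its C3-N5 bond and in the position of the double bond of the chain. N5 now bears the acetyl group, the benzene ring and C9, with single bonds to all three. N6 now bears the methyl group and a double bond to C9.

In this class one molecule passes through the saddle point; level, geometries and harmonic frequencies: B3LYP-D3(BJ)/def2-SVP; an ideal gas, 298.15 K, 1 atm; barriers count from the reactant at its lowest located minimum. A Gibbs free energy of activation adds to the electronic barrier the changes in zero-point energy, thermal enthalpy and, times minus the temperature, entropy. This reaction's barrier: 39.1 kcal/mol in electronic energy, 37.1 kcal/mol in free energy; the correction is -2.0 kcal/mol. Four in five of 59 counted reactions of the class show a correction from -2.1 kcal/mol to -0.5 kcal/mol, median -1.3 kcal/mol; here it lies inside that range. For a further reaction of the class: its electronic barrier less 1.3 kcal/mol, margin 0.8 kcal/mol: enough in at least four of five counted reactions. Here: 37.8 kcal/mol with the median correction, 37.1 kcal/mol by the calculation: 0.7 kcal/mol apart, inside the margin.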